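`C/C(O)=[C:2](/O)[CH:4](C)[C-:3]=[NH2+:9]`

Groups round the reacting atoms, straight from the drawing: C3 is bonded to N9 and C4 alone, N9 carries two hydrogens, C4 carries a hydrogen and a methyl group, and C2 carries a hydroxyl group: `C/C(O)=[C:2](/O)[CH:4](C)[C-:3]=[NH2+:9]>>C/C(O)=[C:2](O)\[C:3]([NH2:9])=[CH:4]\C`. Sorted by what happens to the bonds, this step stands with steps that start from one molecule, from a public data set, recomputed at one level, in which likewise a carbon-carbon bond forms, a carbon-carbon bond breaks, a carbon-carbon single bond becomes a double bond and a carbon-nitrogen double bond becomes a single bond. In the steps of one class the same bonds change and the same ones share an atom; the members have at most 9 non-hydrogen atoms.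

The reactant is one neutral molecule of six carbons, two oxygens and one nitrogen, with two formal charges in it: minus on C3, plus on N9. C3 has no hydrogen. C4 is a saturated carbon, joined to C2, C3, its methyl group and its hydrogen. C2 is one end of a carbon-carbon double bond; the other end, an unlabelled carbon, bears a methyl group and a second hydroxyl group. In the step, C2-C4 breaks and C2-C3 forms. C3-N9 drops to a single bond, and C3-C4 rises to a double bond. At the saddle point C2, C3 and C4 make up a three-membered ring, and N9 lies outside it. The product has no formal charges. Its C3 now bears C2, an amino group and a double bond to C4, and its two carbon-carbon double bonds are linked through C2-C3.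

In this class one molecule passes through the saddle point; level, geometries and harmonic frequencies: B3LYP-D3(BJ)/def2-SVP; an ideal gas, 298.15 K, 1 atm; barriers count from the minimum at the reactant end of the path. A free energy of activation holds more than the electronic barrier: the changes in zero-point energy and thermal enthalpy, and the entropy change times minus the temperature. This step's barrier: 20.0 kcal/mol in electronic energy, 19.3 kcal/mol in free energy; the correction is -0.7 kcal/mol. 114 steps of the class are counted: their median correction is -1.3 kcal/mol, and four of five run from -2.2 kcal/mol to -0.5 kcal/mol; this step's correction lies inside that range. On a further step of the class take 1.3 kcal/mol off the electronic barrier and keep a margin of 0.9 kcal/mol: that held in at least four of five counted steps. Here: 20.0 kcal/mol less 1.3 kcal/mol leaves 18.7 kcal/mol, against 19.3 kcal/mol computed: 0.6 kcal/mol apart, inside the margin.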